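Notes to self on the ring closure `[O:6]=[CH2:8].CCO/[C:1](C)=[O+:4]/[O-:9]>>CCO[C@:1]1(C)[O:6][CH2:8][O:9][O:4]1`. What the forecaster had in front of it: the drawn structures, the list of bonds that change, the level and the medium. What it did not have: any energy, any length, any bond order from the calculation. Everything in the next two paragraphs is reading and reasoning from the drawing alone.

Names to begin with: partner A is `[CH2:8]=[O:6]`, which bears O6 and C8, and partner B is `CCO/[C:1](C)=[O+:4]/[O-:9]`, which bears C1, O4 and O9. In the drawing C1 carries a methyl group and an ethoxy group, O4 has the formal positive charge and O9 the formal negative one. The new bonds are C1-O6, which forms, and O9-C8, which forms as well. The product `CCO[C@]1(C)OCOO1` is a five-membered ring holding three oxygen atoms and two carbon atoms.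

The forecaster reasoned that a step which only gains new links should give off plenty of energy, so that the climb from the bound pair of partners should be small. It thought that the ethoxy oxygen would feed lone-pair density into the three-atom unit of partner B. To the forecaster that would make C1 a poorer place for O6 to attack, and it would push negative charge toward O9. The forecaster argued that the two groups on C1 would also get in the way of O6. From both points it expected O9-C8 to be a partial bond at the saddle point and C1-O6 to be a good deal longer. The forecaster assumed that the ethoxy group would stabilise partner B, so the barrier should come out above that of an unsubstituted analogue. It concluded that the transition state should lie early on the path.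

Now the calculation, geometry before energy. The optimised saddle point has a single imaginary frequency of 128i cm-1. On the side of the substituted carbon it shows C1-O6 measuring 2.38 Å at the transition state, against C1-O6 measuring 1.43 Å at the product end of the path. For this distance, the blind forecast of 2.35 Å for C1-O6 at the transition state came out 0.03 Å too short, which counts as a hit. On the methylene side the structure has O9-C8 measuring 1.98 Å, and the finished ring has O9-C8 measuring 1.41 Å at the product end of the path. The blind forecast of 1.98 Å for O9-C8 at the transition state came out exactly right, which counts as a hit. Side by side, C1-O6 at the transition state, 2.38 Å, is longer than O9-C8, 1.98 Å.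

Next question: how far has the bonding come at that point? A convention is needed here: by bond order is meant the Wiberg bond order in the IAO basis, by charge the IAO charge, at B3LYP-D3(BJ)/def2-SVP. The computed values are a C1-O6 bond order of 0.10 at the transition state and an O9-C8 bond order of 0.37. The two bonds of the starting partners that change only in order stand at a C1-O4 bond order of 1.33 and an O6-C8 bond order of 1.62. As shares of the whole change, C1-O6 has made 8% of its change in bond order, and O9-C8 has made 19% of its change in bond order. Over both bonds, the two forming bonds have made 13% of their change in bond order on average. Where the saddle point lies on the path: the blind forecast that the transition state would be early holds: this is an early transition state.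

The frontier orbitals of the separate partners are worth noting for later: the gap from the HOMO of partner A to the LUMO of partner B at B3LYP-D3(BJ)/def2-SVP, 6.5 eV, is larger than the gap from the HOMO of partner B to the LUMO of partner A at B3LYP-D3(BJ)/def2-SVP, 4.1 eV.

Energies come last. The convention: what follows is electronic energy at ωB97M-V/def2-TZVP on geometries from B3LYP-D3(BJ)/def2-SVP in the gas phase wherever nothing else is named, with each barrier counted from the complex of the two partners. For the whole step the calculation gives a reaction energy in electronic energy between the minima at the two ends of the path at ωB97M-V/def2-TZVP//B3LYP-D3(BJ)/def2-SVP in the gas phase that comes to -37.3 kcal/mol. How high is the climb, and how does it depend on the functional? Across the levels tried, on the geometries optimised at B3LYP-D3(BJ)/def2-SVP, the saddle point's and those of the minima on both sides, the barrier in electronic energy above the complex of the two partners in the gas phase comes to 0.5 kcal/mol at B3LYP-D3(BJ)/def2-SVP, 1.3 kcal/mol at B3LYP-D3(BJ)/def2-TZVP, 0.2 kcal/mol at PBE0-D3(BJ)/def2-TZVP, 0.6 kcal/mol at ωB97X-D/def2-SVP and 0.9 kcal/mol at ωB97M-V/def2-TZVP. As to the height, the blind forecast of 8.0 kcal/mol for the barrier in electronic energy above the complex of the two partners at ωB97M-V/def2-TZVP//B3LYP-D3(BJ)/def2-SVP in the gas phase came out 7.1 kcal/mol too high.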